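The step `Fc1c(F)c(F)c([N:2]=[N+:7]=[N-:8])c(F)c1F.CN(C)[C:1]#[N:5]>>CN(C)[c:1]1[n:2](-c2c(F)c(F)c(F)c(F)c2F)[n:7][n:8][n:5]1` has to make two bonds, N2-C1 and N8-N5. As drawn, from left to right, this step is a 1,3-dipolar cycloaddition of an organic azide to a cyano group. The azide partner is pentafluorophenyl azide: a benzene ring carrying five fluorine atoms and, on its sixth carbon, the nitrogen chain N2, N7, N8. N2 is the nitrogen bonded to that ring, N7 is the central nitrogen with the formal positive charge, and N8 is the terminal nitrogen with the formal negative charge. The other molecule is dimethylcyanamide, in which C1 is triple-bonded to the terminal nitrogen N5 and single-bonded to a nitrogen carrying two methyl groups. No bond has to be broken outright: N2-N7, N7-N8 and C1-N5 are drawn on both sides of the arrow, the azide pair as adjacent double bonds, C1-N5 as a triple bond, and all three as ring bonds in the product. That product is a tetrazole, a new five-membered ring of one carbon and four nitrogens, C1, N2, N7, N8 and N5. In it C1 bears the dimethylamino group and N2 bears the pentafluorophenyl ring, while N7, N8 and N5 carry no substituent. Both barriers are electronic energies in the gas phase, counted from the separated molecules, on geometries from B3LYP-D3(BJ)/def2-SVP. This step's barrier is 19.3 kcal/mol at B3LYP-D3(BJ)/def2-SVP and 23.7 kcal/mol at B3LYP-D3(BJ)/def2-TZVP: it moves by +4.4 kcal/mol. The median move among 31 steps of its class computed alike is +5.4 kcal/mol; the middle eight tenths reach from +4.5 kcal/mol to +7.5 kcal/mol: this step lies under the lower end of that span. Take what B3LYP-D3(BJ)/def2-SVP gives for the barrier of a next step computed alike, add the class's median, and the result estimates the B3LYP-D3(BJ)/def2-TZVP barrier within an allowance of 2.1 kcal/mol: among the steps counted the allowance covered eight of ten or more. Before anything is added, this step's two barriers stand 4.4 kcal/mol apart; the sum with the median, 24.7 kcal/mol, is 1.0 kcal/mol off, within the allowance; the allowance is the longer of the span's two sides from the median, so a step beyond the end nearer the median can still lie within the allowance. This step is not among the 31 steps counted.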